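`CC1=C(C=O)[C@H:7]2[N:3]=[N:4][C@:8]1(C)[N:1]=[N:2]2`

With C8-N1 and N2-C7 as the two bonds to break, and no bond to make between atoms that start apart, what happens to the atoms of `CC1=C(C=O)[C@H:7]2[N:3]=[N:4][C@:8]1(C)[N:1]=[N:2]2>>Cc1c(C=O)[cH:7][n:3][n:4][c:8]1C.[N:2]#[N:1]`, and where does this step stand in its class?

As drawn, from left to right, this step is a retro-Diels-Alder loss of dinitrogen from the bicyclic adduct of an azine and an alkyne.

The reactant is bicyclic, with C7 and C8 as its two bridgehead carbons, and three bridges of two atoms each join them. Two of these bridges are the nitrogen pairs N1-N2 and N3-N4, each drawn with a double bond, and the third is a carbon-carbon double bond. C7 carries a hydrogen and C8 a methyl group. On the carbon bridge, the carbon bonded to C7 bears the aldehyde group and the carbon bonded to C8 bears a second methyl group. Both bridgehead carbons are drawn as stereocentres. Once C8-N1 and N2-C7 break, N1 and N2 leave as dinitrogen, and N1-N2 is a triple bond in that product. The other product is a flat-drawn six-membered ring with two adjacent nitrogens and no stereocentre. In one alternating drawing of that ring, C7-N3 rises to a double bond, C8-N4 rises to a double bond and N3-N4 drops to a single bond.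

By reaction energy is meant the difference between the separate, relaxed molecules of the two sides; both levels are run on one set of geometries, from B3LYP-D3(BJ)/def2-SVP; the energies are electronic, in the gas phase. From M06-2X/def2-TZVP to ωB97M-V/def2-TZVP this step's reaction energy goes from -59.5 kcal/mol to -57.8 kcal/mol: a shift of +1.7 kcal/mol. Among the 54 steps counted for this class, the same change of level shifts the reaction energy by +2.0 kcal/mol in the median, by +1.7 kcal/mol to +2.2 kcal/mol in eight of ten; among those counted, this step lies at the lower end of that span. For a further step of this class, the estimate of the reaction energy at ωB97M-V/def2-TZVP is the value at M06-2X/def2-TZVP plus 2.0 kcal/mol, allowing 0.3 kcal/mol, as far as that span reaches from the median; that margin is on the change of level alone. Worked on this step, -59.5 kcal/mol plus 2.0 kcal/mol makes -57.5 kcal/mol, where ωB97M-V/def2-TZVP gives -57.8 kcal/mol; the difference, 0.3 kcal/mol, is inside the margin; the rule aside, 1.7 kcal/mol separates the value at M06-2X/def2-TZVP from the value at ωB97M-V/def2-TZVP.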